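`C[N:6]=[N+:5]=[N-:1].c1cc([C:8]#[CH:3])ccn1>>C[n:6]1[n:5][n:1][c:8](-c2ccncc2)[cH:3]1`

`C[N:6]=[N+:5]=[N-:1].c1coc([C:8]#[CH:3])n1>>C[n:6]1[n:5][n:1][c:8](-c2ncco2)[cH:3]1`

As drawn, from left to right, either reaction is a 1,3-dipolar cycloaddition of an azide to an alkyne.

The single change between the two structures is the group on C8: a 4-pyridyl ring in the 4-pyridyl member, an oxazol-2-yl ring in the oxazol-2-yl member. The 4-pyridyl group is a six-membered ring with one nitrogen, joined to C8 through the carbon opposite that nitrogen. The oxazol-2-yl group is a five-membered ring with one oxygen and one nitrogen, joined to C8 through the carbon that lies between them. Everything else is shared. The azide is methyl azide, a chain of three nitrogens, N6, N5 and N1, with the methyl group on N6. The alkyne has a triple bond between C3 and C8, and C3 carries a hydrogen. In both members two bonds form, N6-C3 and N1-C8, and no bond breaks as drawn. The changed group stands directly on C8, an atom that takes one of the two new bonds. Each product is a triazole, a ring of five atoms made up of N6, N5, N1, C8 and C3, with the group of its member on C8.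

A gap is called only where it is larger than 1.0 kcal/mol; the numbers compared are electronic energies at B3LYP-D3(BJ)/def2-SVP; the geometries come from the gas phase for both media; the zero of both barriers is the separated molecules. The barriers in the gas phase are 14.2 kcal/mol for the 4-pyridyl member and 13.6 kcal/mol for the oxazol-2-yl member; the gap, 0.6 kcal/mol, is too close to call. In a conductor-like polarizable continuum model of acetonitrile the calculation gives 15.3 kcal/mol for the 4-pyridyl member and 14.2 kcal/mol for the oxazol-2-yl member: the oxazol-2-yl member has the lower one, by 1.1 kcal/mol. The barriers move by +1.1 kcal/mol for the 4-pyridyl member and by +0.6 kcal/mol for the oxazol-2-yl member between the gas phase and the conductor-like model of acetonitrile: the gap (the oxazol-2-yl member's barrier less the 4-pyridyl member's) goes from -0.6 kcal/mol to -1.1 kcal/mol and so moves by 0.5 kcal/mol. Among 420 counted pairs that 327 reactions of the class form, a gap moves by 0.3 kcal/mol in the median where a barrier moves by 2.0 kcal/mol (sizes alone), and by 0.8 kcal/mol or less in eight pairs of ten; 226 of the pairs have a gap that is called in the gas phase: in the conductor-like model of acetonitrile the order is kept in 185 of these, turned round in none and too close to call in 41; this pair is among those counted. When a further pair of the class is taken up, what the gap is in the gas phase serves as the estimate in the conductor-like model of acetonitrile, and 0.8 kcal/mol is what eight of ten keep within; a barrier by itself moves by 2.0 kcal/mol in the median, at least twice as far as a gap (0.3 kcal/mol); these numbers are on the change of medium alone, not on how true the continuum model is. Here the gap moves by 0.5 kcal/mol and so lies within the 0.8 kcal/mol that eight of ten keep; and an order that cannot be called in the gas phase is called in the conductor-like model of acetonitrile: the lower barrier is the oxazol-2-yl member's.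

How often such an estimate holds was counted on some computed cases of the class; for further cases it may hold less often.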